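In `[CH:8]#[N+:3][NH-:5]` the two end atoms carry nothing but hydrogen: one hydrogen sits on C8 and one on N5, and N3 stands between them. C8 is joined to N3 by a triple bond, and the formal charges are drawn as plus on N3 and minus on N5. In `COC[C:6]#[CH:1]` the triple bond lies between C1 and C6. C1 is the terminal carbon and bears a hydrogen, while C6 bears a methoxymethyl group: its methylene carbon is attached directly to C6, and its oxygen links that carbon to a methyl group. As a whole, the step is drawn as `[CH:8]#[N+:3][NH-:5].COC[C:6]#[CH:1]>>COC[c:6]1[nH:5][n:3][cH:8][cH:1]1`. As drawn, from left to right, this step is a 1,3-dipolar cycloaddition of a nitrile imine to an alkyne.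

Two bonds form. C8-C1 joins the carbon end of the nitrile imine to the terminal alkyne carbon, and N5-C6 joins its nitrogen end to the alkyne carbon that bears the methoxymethyl group. C8-N3 and C1-C6 are triple bonds as drawn in the reactants, and neither is triple in the product. No atom leaves, no hydrogen changes its place, and the bonds of the ether chain stay as drawn. The product `COC[c:6]1[cH:1][cH:8][n:3][nH:5]1` has a new five-membered ring of three carbons and two adjacent nitrogens, and it carries no formal charges. In this ring N5 bears its hydrogen, N3 bears none, C8 and C1 bear one hydrogen each, and C6 bears the methoxymethyl group.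

Barriers from the separated molecules, in electronic energy, in the gas phase, on geometries optimised at B3LYP-D3(BJ)/def2-SVP. This step's barrier is 8.7 kcal/mol at M06-2X/def2-TZVP and 7.5 kcal/mol at ωB97M-V/def2-TZVP: it moves by -1.2 kcal/mol. For that change the class's median is -1.5 kcal/mol over 103 steps computed alike; eight of ten lie between -2.1 kcal/mol and -1.1 kcal/mol; this step lies inside that span. For a next step of this class computed alike: add the class's median to the barrier at M06-2X/def2-TZVP and allow for 0.6 kcal/mol: so near the sum came to the barrier at ωB97M-V/def2-TZVP in eight of ten or more of these steps. On this step itself 8.7 kcal/mol with the median added gives 7.2 kcal/mol, 0.3 kcal/mol from the 7.5 kcal/mol at ωB97M-V/def2-TZVP: within that allowance.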